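`C[Si](C)(C)O[C:7]([CH:5]=[CH2:2])=[CH2:6].FC(F)[CH:9]=[O:1]`

We have two bonds to make on this board, C2-C9 and C6-O1, in `C[Si](C)(C)O[C:7]([CH:5]=[CH2:2])=[CH2:6].FC(F)[CH:9]=[O:1]>>C[Si](C)(C)O[C:7]1=[CH:5][CH2:2][C@H:9](C(F)F)[O:1][CH2:6]1`. Around them, C9-O1 drops to a single bond, C2-C5 drops to a single bond, C7-C6 drops to a single bond, and C5-C7 rises to a double bond. C7 carries the trimethylsilyloxy group and C9 carries the difluoromethyl group. Six atoms, C2, C5, C7, C6, O1 and C9, make up the ring of the product. The step drawn here, read from left to right, is a hetero-Diels-Alder reaction of a diene with a heterodienophile. The saddle point we are looking at is endo, with the difluoromethyl group as the reference group.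

How high does this step stand? And when we say "the barrier", which number do we mean, given that one saddle point can be quoted in several kinds of energy and from several starting points? Let us fix our convention before we write anything down. Unless something else is named, an energy here is an electronic energy at ωB97M-V/def2-TZVP on geometries from B3LYP-D3(BJ)/def2-SVP in the gas phase and a barrier is counted from the separated molecules. On that footing, the calculation gives a 22.0 kcal/mol barrier in electronic energy above the separated molecules at ωB97M-V/def2-TZVP//B3LYP-D3(BJ)/def2-SVP in the gas phase.

Now we walk through the kinds of energy. With zero-point energy included, we write a 24.1 kcal/mol barrier in electronic energy with zero-point energy above the separated molecules at ωB97M-V/def2-TZVP//B3LYP-D3(BJ)/def2-SVP in the gas phase. Next comes the heat taken up at constant pressure on the way to the saddle point. For our step, that is a 23.0 kcal/mol barrier in enthalpy above the separated molecules at ωB97M-V/def2-TZVP//B3LYP-D3(BJ)/def2-SVP in the gas phase. Free energy comes next, and here we find a 38.4 kcal/mol barrier in free energy (harmonic, 1 atm) above the separated molecules at ωB97M-V/def2-TZVP//B3LYP-D3(BJ)/def2-SVP in the gas phase. Treating the low modes differently, we have a 38.9 kcal/mol barrier in free energy (low modes after Grimme, 1 atm) above the separated molecules at ωB97M-V/def2-TZVP//B3LYP-D3(BJ)/def2-SVP in the gas phase. Then we change the standard state, and the harmonic treatment gives a 36.5 kcal/mol barrier in free energy (harmonic, 1 M) above the separated molecules at ωB97M-V/def2-TZVP//B3LYP-D3(BJ)/def2-SVP in the gas phase. With the low modes treated as before, the computed value is a 37.0 kcal/mol barrier in free energy (low modes after Grimme, 1 M) above the separated molecules at ωB97M-V/def2-TZVP//B3LYP-D3(BJ)/def2-SVP in the gas phase.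

Where do we start counting? Up to here, we have counted from the separated molecules. The two partners also form a complex, and counting from it we get a 25.3 kcal/mol barrier in electronic energy above the complex of the two partners at ωB97M-V/def2-TZVP//B3LYP-D3(BJ)/def2-SVP in the gas phase. Its free-energy counterpart is a 28.2 kcal/mol barrier in free energy (low modes after Grimme, 1 M) above the complex of the two partners at ωB97M-V/def2-TZVP//B3LYP-D3(BJ)/def2-SVP in the gas phase.

How far apart do the two zeros lie on the geometry level? Counted from the complex of the two partners the barrier in electronic energy at B3LYP-D3(BJ)/def2-SVP in the gas phase is 7.2 kcal/mol higher than counted from the separated molecules. One caution: in a basis of this size each partner borrows the other's basis functions once the two are close, which lowers the complex and the transition state by a few kcal/mol against the separated molecules (basis-set superposition).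

Where does the step lead? We note a reaction energy that comes to -21.6 kcal/mol in electronic energy between the minima at the two ends of the path at B3LYP-D3(BJ)/def2-SVP in the gas phase. The calculation finds a reaction energy that comes to -24.8 kcal/mol in electronic energy between the minima at the two ends of the path at ωB97M-V/def2-TZVP//B3LYP-D3(BJ)/def2-SVP in the gas phase.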